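Look at the groups in `C/[CH:3]=[CH:8]/[CH:2]=[CH:4]\[C:10](c1ccccn1)=[C:9]=[O:5]>>C[C@@H:3]1[CH:8]=[CH:2][CH:4]=[C:10](c2ccccn2)[C:9]1=[O:5]`: a methyl group sits on C3, and a pyridine ring, joined through the carbon next to its nitrogen, sits on C10, right beside the ketene carbon C9. The step drawn here, read from left to right, is a six-electron ring closure of a dienylketene to a cyclohexa-2,4-dienone.

What is the reactant? It is an open chain of six carbons, C3, C8, C2, C4, C10 and C9, with O5 at its end and the methyl group at its other end. C3 and C8 are joined by a double bond, and so are C2 and C4. C8 and C2 are joined by a single bond, and so are C4 and C10. C10 carries a double bond to C9, and C9 a double bond to O5. C3, C8, C2 and C4 each bear one hydrogen; C10 and C9 bear none. As drawn, the methyl group and C2 stand trans across the double bond of C3 and C8, while C8 and C10 stand cis across the double bond of C2 and C4.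

Which bonds change? One bond forms, C9-C3, and none breaks. Around the chain, C8-C3 drops to a single bond, C2-C8 rises to a double bond, C4-C2 drops to a single bond, C10-C4 rises to a double bond, and C9-C10 drops to a single bond.

What is new in the product? A six-membered ring of carbon atoms now stands where the chain was. C3 is now a stereocentre bearing the methyl group and one hydrogen, and C9 is now a ketone carbon holding O5.

Both barriers are electronic energies in the gas phase, counted from the reactant at its lowest located minimum, on geometries from B3LYP-D3(BJ)/def2-SVP. -2.6 kcal/mol: by so much this step's barrier moves from B3LYP/def2-SVP, 11.2 kcal/mol, to B3LYP-D3(BJ)/def2-SVP, 8.6 kcal/mol. Its class, 83 steps computed alike, has a median of -1.9 kcal/mol for that change, with eight of ten from -3.6 kcal/mol to -1.0 kcal/mol: this step lies inside that span. For a next step of this class computed alike: add the class's median to the barrier at B3LYP/def2-SVP and allow for 1.7 kcal/mol: in eight of ten or more of these steps the sum lay that near the barrier at B3LYP-D3(BJ)/def2-SVP. On this step itself 11.2 kcal/mol with the median added gives 9.3 kcal/mol, 0.7 kcal/mol from the 8.6 kcal/mol at B3LYP-D3(BJ)/def2-SVP: within that allowance; taken as it is, the barrier at B3LYP/def2-SVP misses that at B3LYP-D3(BJ)/def2-SVP by 2.6 kcal/mol; this step is itself among the 83 steps counted.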